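Here is the step on the board today, so take a good look at it: `C[C@H:8]1[C:7](c2ccccc2)=[CH:6][CH2:5][S:1]1(=O)=O>>C/[CH:8]=[C:7](/c1ccccc1)[CH:6]=[CH2:5].O=[S:1]=O`.

The forecaster's first thought on seeing it was that the sulfur would leave the ring with its two oxygens. As drawn, from left to right, this step is a cheletropic loss of sulfur dioxide from a 3-sulfolene to a diene.

Read the structure with me before we go on. You have a five-membered ring made of S1, C5, C6, C7 and C8. S1 carries two oxygens. C8 carries a methyl group, C7 carries a phenyl group, and C7 is double-bonded to C6. C5 is a methylene end.

Which bonds must change? C8-S1 breaks and C5-S1 breaks. C8-C7 rises to a double bond, C6-C5 rises to a double bond, and C7-C6 drops to a single bond. In the diene, the methyl group stays on C8 and the phenyl group stays on C7. S1 leaves with both of its oxygens as sulfur dioxide.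

Which end of the ring should stretch further? The forecaster reasoned that the methyl group would make C8 a secondary carbon with a weaker bond to sulfur. It reasoned that the phenyl group on the neighbouring C7 would ease that break through conjugation with the developing diene. The unsubstituted methylene at C5 was thought to resist stretching somewhat more. The forecaster expected C8-S1 to stretch past C5-S1 at the transition state, with both beyond a normal single bond and neither yet severed.

How high should the climb be? The forecaster argued that two sigma bonds would have to go before the diene and the sulfur dioxide could pay anything back. It expected the phenyl conjugation and the secondary character of C8 to bring the barrier down from that of the parent ring.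

And what should the transition state look like? The forecaster pictured strongly stretched bonds beside a diene that would still lack its full conjugation, and it concluded that the transition state would be central.

Now to the calculation. The optimised saddle point has a single imaginary frequency of 279i cm-1, and the path runs in one stage. Look at that motion: C8-S1 makes up 51% of the stretching of the two breaking bonds in the imaginary mode, and C5-S1 makes up 49% of the stretching of the two breaking bonds in the imaginary mode.

Start with the methyl-bearing end. The ring begins with C8-S1 at 1.85 Å at the reactant end of the path and reaches C8-S1 at 2.17 Å at the transition state. The forecast of 2.50 Å for C8-S1 was 0.33 Å too long.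

What about the methylene end? Here the distance starts from C5-S1 at 1.84 Å at the reactant end of the path and arrives at C5-S1 at 2.50 Å at the transition state. The forecast of 2.30 Å for C5-S1 was 0.20 Å too short.

How far have the bonds come? Charges are IAO charges and bond orders are Wiberg bond orders in the IAO basis, at B3LYP-D3(BJ)/def2-SVP. The two breaking bonds carry a bond order of 0.43 for C8-S1 at the transition state and a bond order of 0.26 for C5-S1. Among the carbons you find a bond order of 1.25 for C8-C7, a bond order of 1.46 for C6-C5 and a bond order of 1.43 for C7-C6.

Where is the charge meanwhile? Compare S1 with a charge of 1.90 e at the reactant end of the path with S1 with a charge of 1.49 e at the transition state. Then set C8 with a charge of -0.28 e at the reactant end of the path beside C8 with a charge of -0.19 e at the transition state. Do the same for C5 with a charge of -0.44 e at the reactant end of the path and C5 with a charge of -0.29 e at the transition state.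

Now put the progress of the two bonds side by side. C8-S1 has made 44% of its change in bond order, and C5-S1 has made 66% of its change in bond order. At the transition state, C5-S1 is further along than C8-S1. The two breaking bonds have made 55% of their change in bond order on average at the transition state. The blind forecast that the transition state would be central holds: this is a central transition state.

That leaves the energies, so you need the ground rules. The level is ωB97M-V/def2-TZVP//B3LYP-D3(BJ)/def2-SVP in the gas phase and the energies are given in free energy (low modes after Grimme, 1 atm), unless something else is named; a barrier is counted from the minimum at the reactant end of the path. For the whole step, the calculation arrives at a reaction energy in free energy (low modes after Grimme, 1 atm) between the minima at the two ends of the path at ωB97M-V/def2-TZVP//B3LYP-D3(BJ)/def2-SVP in the gas phase that comes to 12.1 kcal/mol.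

And the barrier, method by method? Keeping the structures of the saddle point and of the minima on both sides as B3LYP-D3(BJ)/def2-SVP gave them, the barrier in free energy (low modes after Grimme, 1 atm) above the minimum at the reactant end of the path in the gas phase is 21.3 kcal/mol at B3LYP-D3(BJ)/def2-SVP, 24.3 kcal/mol at B3LYP/6-31G(d), 26.6 kcal/mol at B3LYP-D3(BJ)/def2-TZVP, 30.0 kcal/mol at M06-2X/6-311+G(d,p) and 36.0 kcal/mol at ωB97M-V/def2-TZVP. The blind forecast of 32.0 kcal/mol for the barrier in free energy (low modes after Grimme, 1 atm) above the minimum at the reactant end of the path at ωB97M-V/def2-TZVP//B3LYP-D3(BJ)/def2-SVP in the gas phase was 4.0 kcal/mol too low.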